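I start from the drawing: `[CH2:2]=[NH+:6][CH2-:3].CC(C)C[CH:1]=[CH2:4]>>CC(C)C[C@H:1]1[CH2:3][NH:6][CH2:2][CH2:4]1`. The forecaster thought of a small and very reactive three-atom unit around N6, with both of its ends alike before the alkene would arrive. The step drawn here, read from left to right, is a 1,3-dipolar cycloaddition of an azomethine ylide to an alkene. Partner A is `[CH2:2]=[NH+:6][CH2-:3]`, which bears C2, C3 and N6, and partner B is `[CH2:4]=[CH:1]CC(C)C`, which bears C1 and C4.

I read the drawing next and commit to nothing beyond it. Two bonds form, C2-C4 and C3-C1. The drawn product has a five-membered ring of C1, C3, N6, C2 and C4. The isobutyl group stands on C1, and C4 carries no substituent. N6 bears a hydrogen.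

Now I follow the forecaster step by step. The forecaster reasoned that the isobutyl group would be a weak electron donor and would get in the way at C1. It concluded that the two new bonds should be uneven at the transition state. The bond to the open terminal carbon C4 should be the shorter one, and C3-C1 should stay longer. The forecaster reasoned that partner A would be a high-energy dipole with no stabilizing substituents. It expected partner B to be a plain but adequate partner. A low barrier should follow from those two. The forecaster expected the alkyl group to add a little to that barrier. The forecaster argued that two pi bonds would become two sigma bonds and that a stable ring would form. It concluded that the step should be strongly exothermic. An early transition state should go with that, with both forming bonds still long.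

I take those guesses as they stand. The calculation comes next, and I begin with geometry, one length at a time. The saddle point shows a C2-C4 distance of 2.51 Å at the transition state. The forecast of 2.22 Å for C2-C4 was 0.29 Å too short. The other forming bond shows a C3-C1 distance of 2.48 Å. The forecast of 2.33 Å for C3-C1 was 0.15 Å too short, which counts as a hit. For scale, I go to the far end of the path, which has a C2-C4 distance of 1.54 Å at the product end of the path and a C3-C1 distance of 1.56 Å.

Lengths alone do not satisfy me, so I want a second measure. Bond orders are Wiberg bond orders in the IAO basis and charges are IAO charges, at B3LYP-D3(BJ)/def2-SVP. How far have the bonds come? The transition state carries a bond order of 0.25 for C2-C4 at the transition state and a bond order of 0.24 for C3-C1. Among the bonds already present I read a bond order of 1.35 for C2-N6, a bond order of 1.69 for C4-C1 and a bond order of 1.34 for N6-C3. The two forming bonds have made 22% of their change in bond order on average. C2-C4 and C3-C1 are about equally far along at the transition state. Along the path the bonds change in one stage. As for the place of the saddle point on the path, the blind forecast that the transition state would be early holds: the transition state is early.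

Now I want energies. Energies are given in electronic energy with zero-point energy at ωB97M-V/def2-TZVP//B3LYP-D3(BJ)/def2-SVP in the gas phase and a barrier is counted from the separated molecules, unless something else is named. I begin with the orbitals of the two partners. Partner A has the HOMO of partner A at -4.3 eV at B3LYP-D3(BJ)/def2-SVP and the LUMO of partner A at 0.1 eV at B3LYP-D3(BJ)/def2-SVP. Partner B has the HOMO of partner B at -7.0 eV at B3LYP-D3(BJ)/def2-SVP and the LUMO of partner B at 0.3 eV at B3LYP-D3(BJ)/def2-SVP. The gap from the HOMO of partner A to the LUMO of partner B at B3LYP-D3(BJ)/def2-SVP, 4.6 eV, is smaller than the gap from the HOMO of partner B to the LUMO of partner A at B3LYP-D3(BJ)/def2-SVP, 7.1 eV.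

Charge is the next thing I check. Partner A has given up 0.12 e of charge at the transition state, and partner B has taken up 0.12 e of charge at the transition state.

What does it cost to reshape the partners? The electronic distortion energy of partner B at B3LYP-D3(BJ)/def2-SVP in the gas phase, 4.4 kcal/mol, is smaller than that of partner A, 5.6 kcal/mol. Against that cost stands an electronic interaction energy of -11.1 kcal/mol between the two distorted partners at the transition state at B3LYP-D3(BJ)/def2-SVP in the gas phase.

I step back and compare the two ends of the whole step. The calculation gives a reaction energy of -65.5 kcal/mol between the separate, relaxed molecules of the two sides, in electronic energy with zero-point energy at ωB97M-V/def2-TZVP//B3LYP-D3(BJ)/def2-SVP in the gas phase.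

One number remains, the climb itself. The calculation leaves me with a barrier that comes to 3.0 kcal/mol above the separated molecules, in electronic energy with zero-point energy at ωB97M-V/def2-TZVP//B3LYP-D3(BJ)/def2-SVP in the gas phase. The blind forecast of 9.5 kcal/mol for the barrier in electronic energy with zero-point energy above the separated molecules at ωB97M-V/def2-TZVP//B3LYP-D3(BJ)/def2-SVP in the gas phase was 6.5 kcal/mol too high.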